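`C[C:7]#[N+:10][O-:4].COC(=O)C1=CC(=O)[CH:3]=[CH:9]C1=O`

Five atoms make up the ring in which the bonds change at each transition state here: C7, N10 and O4 of `C[C:7]#[N+:10][O-:4]` and two neighbouring ring carbons of `COC(=O)C1=CC(=O)C=CC1=O`. Which two carbons? That has to be settled at the outset. The six-membered ring offers two carbon-carbon double bonds. One carries only hydrogens, and its labels read `COC(=O)C1=CC(=O)[CH:3]=[CH:9]C1=O`, with C3 and C9 as its carbons. The other bears the ester group, and its labels read `COC(=O)[C:6]1=[CH:5]C(=O)C=CC1=O`, with the ester group on C6 and a hydrogen on C5.

Each double bond can be met in two orientations, and that makes four paths. On path 3, drawn as `C[C:7]#[N+:10][O-:4].COC(=O)C1=CC(=O)[CH:3]=[CH:9]C1=O>>COC(=O)C1=CC(=O)[C@@H:3]2[C:7](C)=[N:10][O:4][C@@H:9]2C1=O`, C7-C3 and O4-C9 form, C7-N10 drops from a triple to a double bond, and C3-C9 drops to a single bond. Path 4 takes the same double bond with the ends exchanged: C7-C9 and O4-C3 form. On path 2, C7-C5 and O4-C6 form, C7-N10 drops to a double bond, and C5-C6 drops to a single bond; the oxygen ends up on the carbon that bears the ester group. On path 1, C7-C6 and O4-C5 form, and that same carbon is joined to C7 instead.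

Three things are open. How far have the new bonds come at each transition state? How high is each barrier? Can the four barriers be told apart?

The first question needs a yardstick: bond orders are Wiberg bond orders in the IAO basis and charges are IAO charges, at B3LYP-D3(BJ)/def2-SVP. On the double bond with only hydrogens, C7-C3 has covered 34% of the way to its product bond order at the transition state of path 3, and O4-C9 has covered 28% of the way to its product bond order. With the ends exchanged, C7-C9 has covered 35% of the way to its product bond order at the transition state of path 4, and O4-C3 has covered 28% of the way to its product bond order. On the double bond with the ester group, C7-C5 has covered 37% of the way to its product bond order at the transition state of path 2, and O4-C6 has covered 22% of the way to its product bond order. In the remaining orientation, C7-C6 has covered 31% of the way to its product bond order at the transition state of path 1, and O4-C5 has covered 35% of the way to its product bond order.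

Height is the next thing to ask for, and it needs a convention: the level here is ωB97M-V/def2-TZVP//B3LYP-D3(BJ)/def2-SVP in the gas phase and the kind of energy electronic energy, save where another is named; a barrier is measured from the separated molecules. The calculation comes to a barrier on path 3 of 7.2 kcal/mol in electronic energy above the separated molecules at ωB97M-V/def2-TZVP//B3LYP-D3(BJ)/def2-SVP in the gas phase. Beside it stands a barrier on path 4 of 6.4 kcal/mol in electronic energy above the separated molecules at ωB97M-V/def2-TZVP//B3LYP-D3(BJ)/def2-SVP in the gas phase. Then comes a barrier on path 2 of 5.5 kcal/mol in electronic energy above the separated molecules at ωB97M-V/def2-TZVP//B3LYP-D3(BJ)/def2-SVP in the gas phase. Next stands a barrier on path 1 of 5.8 kcal/mol in electronic energy above the separated molecules at ωB97M-V/def2-TZVP//B3LYP-D3(BJ)/def2-SVP in the gas phase.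

Can a sceptic separate these? Across the four there is a range of 1.7 kcal/mol between the lowest and the highest value of the barrier in electronic energy above the separated molecules at ωB97M-V/def2-TZVP//B3LYP-D3(BJ)/def2-SVP in the gas phase in the series. Take the two orientations on the double bond with the ester group: the barrier in electronic energy above the separated molecules at ωB97M-V/def2-TZVP//B3LYP-D3(BJ)/def2-SVP in the gas phase of path 1 and that of path 2 lie 0.3 kcal/mol apart, which counts as about the same. Can one of that pair be singled out? Path 2 and path 1 lie too close to name a winner. What of path 4? The barrier in electronic energy above the separated molecules at ωB97M-V/def2-TZVP//B3LYP-D3(BJ)/def2-SVP in the gas phase of path 4 and that of path 2 lie 0.9 kcal/mol apart, which counts as about the same. Set beside path 1, the barrier in electronic energy above the separated molecules at ωB97M-V/def2-TZVP//B3LYP-D3(BJ)/def2-SVP in the gas phase on path 1, 5.8 kcal/mol, and that on path 4, 6.4 kcal/mol, are about the same. And path 3? Going from path 2 to path 3 raises the barrier in electronic energy above the separated molecules at ωB97M-V/def2-TZVP//B3LYP-D3(BJ)/def2-SVP in the gas phase by 1.7 kcal/mol, from 5.5 kcal/mol to 7.2 kcal/mol. Against path 1, the barrier in electronic energy above the separated molecules at ωB97M-V/def2-TZVP//B3LYP-D3(BJ)/def2-SVP in the gas phase on path 1, 5.8 kcal/mol, is lower than that on path 3, 7.2 kcal/mol.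

What can be said of the transition states themselves? Where on the path do they stand? The transition state is early in all four paths. Do the two new bonds keep pace on the double bond with the ester group? At the transition state of path 2, O4-C6 is less advanced than C7-C5. In the other orientation, at the transition state of path 1, O4-C5 and C7-C6 are about equally far along.

What charge do the two ring carbons carry? The optimised structures show C3 with a charge of -0.20 e at the transition state of path 3 and C9 with a charge of -0.13 e. Beside these stand C9 with a charge of -0.20 e at the transition state of path 4 and C3 with a charge of -0.13 e. Then come C5 with a charge of -0.17 e at the transition state of path 2 and C6 with a charge of -0.06 e. Next are C6 with a charge of -0.13 e at the transition state of path 1 and C5 with a charge of -0.09 e.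

One question remains: where do the four products lie? Computed for the first drawn product is a reaction energy on path 3 of -42.8 kcal/mol in electronic energy between the separate, relaxed molecules of the two sides at ωB97M-V/def2-TZVP//B3LYP-D3(BJ)/def2-SVP in the gas phase. Its partner on the same double bond shows a reaction energy on path 4 of -42.4 kcal/mol in electronic energy between the separate, relaxed molecules of the two sides at ωB97M-V/def2-TZVP//B3LYP-D3(BJ)/def2-SVP in the gas phase. With the ester group involved, there is a reaction energy on path 2 of -44.3 kcal/mol in electronic energy between the separate, relaxed molecules of the two sides at ωB97M-V/def2-TZVP//B3LYP-D3(BJ)/def2-SVP in the gas phase. Next to it stands a reaction energy on path 1 of -43.5 kcal/mol in electronic energy between the separate, relaxed molecules of the two sides at ωB97M-V/def2-TZVP//B3LYP-D3(BJ)/def2-SVP in the gas phase.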